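`Br[C:9]([CH2:1][O:7][CH:4]=[CH2:6])=[CH2:2]`

Two bonds have to be dealt with here: C6-C2 forms and O7-C1 breaks. In the same step, C4-O7 rises to a double bond, C1-C9 rises to a double bond, C6-C4 drops to a single bond and C9-C2 drops to a single bond. With the reacting atoms labelled, the whole change is `Br[C:9]([CH2:1][O:7][CH:4]=[CH2:6])=[CH2:2]>>Br[C:9](=[CH2:1])[CH2:2][CH2:6][CH:4]=[O:7]`.

The starting material is `C=COCC(=C)Br`, a small open-chain ether, labelled `Br[C:9]([CH2:1][O:7][CH:4]=[CH2:6])=[CH2:2]`. On one side of O7 sits a vinyl group: C4 carries the oxygen and one hydrogen, and C6 is its methylene end. On the other side sits C1, a methylene group joined to C9. C9 carries the bromine atom and is double-bonded to C2, another methylene end. Draw the chain out straight and the atoms run C6, C4, O7, C1, C9, C2, with a carbon-carbon double bond at each end. The two end atoms of that run are the pair that get joined. At the transition state these six reacting atoms form a ring, boat-shaped. Bromine is the one substituent on the six atoms, and it sits on C9, the central carbon of the three-carbon unit C1, C9, C2.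

The product is `C=C(Br)CCC=O`, labelled `Br[C:9](=[CH2:1])[CH2:2][CH2:6][CH:4]=[O:7]`, an open-chain aldehyde with five carbons in a row. C4 is now the aldehyde carbon and O7 its oxygen. Next along the chain come C6 and C2, both methylene groups. Then comes C9, still carrying the bromine atom, with C1 as the methylene end of its double bond. The three-carbon unit hung from oxygen at C1 in the starting ether; in the product it hangs from C6 at C2, and the molecule holds no ether link.

A card of this reaction's class is counted over 54 reactions that we have computed ourselves, each with a path that joins its two ends; each is, as drawn, a Claisen-type [3,3]-sigmatropic rearrangement of an allyl vinyl or allyl aryl ether, sulfide or amine; all of them are computed here along the path that passes through a boat-shaped saddle point, and start from a 5-substituted allyl vinyl ether. A barrier counts from the minimum at the reactant end of the path; all energies are electronic, at ωB97M-V/def2-TZVP//B3LYP-D3(BJ)/def2-SVP in the gas phase. Eight of ten barriers of the card lie between 33.5 kcal/mol and 37.6 kcal/mol; the median is 35.9 kcal/mol. How far such an estimate carries, the members show: left out in turn and given the median of the others, they are missed by 1.3 kcal/mol on the mean; for 83% of them the estimate lies within two kcal/mol. The card's estimate for this reaction, made without it, comes to 35.9 kcal/mol. The barrier from the calculation itself is 35.1 kcal/mol. Among the card's barriers this one lies inside the span that holds eight of ten. At 0.8 kcal/mol too high, the estimate's miss is about as large as the card's mean error of 1.3 kcal/mol. At the saddle point, C6-C2 measures 2.31 Å to 2.43 Å in eight of ten of the card's reactions, 2.38 Å by the card's estimate and 2.34 Å in the calculation; O7-C1 measures 1.87 Å to 1.97 Å in eight of ten of the card's reactions, 1.94 Å by the card's estimate and 1.89 Å in the calculation. Judged by how far the bond changes have come, the transition state is central.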